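Question: what does "the barrier" mean for the ring closure of `C=CC(=C)OC(C)=O` with `CN=O` to `CC(=O)OC1=CCON(C)C1`, and which numbers can carry that name?

The structures as drawn come first. In `CC(=O)O[C:6]([CH:3]=[CH2:5])=[CH2:2]` the acetoxy group sits on C6, an inner carbon of the four-carbon chain, while C2 and C5 are unsubstituted methylene ends and C3 bears one hydrogen. In `C[N:1]=[O:7]` the nitrogen N1 carries a methyl group and O7 carries nothing. C2-N1 forms and C5-O7 forms, so a six-membered ring closes. C2-C6 drops to a single bond, C3-C5 drops to a single bond, N1-O7 drops to a single bond, and C6-C3 rises to a double bond. The reacting atoms form a ring of six atoms at the saddle point, in the exo shape. How high does this one saddle point lie, and how does the answer depend on the way of counting?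

The convention has to be fixed: barriers are counted from the separated molecules; unless something else is named they are given in electronic energy, in the gas phase, at ωB97M-V/def2-TZVP//B3LYP-D3(BJ)/def2-SVP. On that footing the calculation finds a barrier of 20.8 kcal/mol in electronic energy above the separated molecules at ωB97M-V/def2-TZVP//B3LYP-D3(BJ)/def2-SVP in the gas phase.

Now the kind of energy. With vibrations in their ground state included, the result is a barrier of 22.6 kcal/mol in electronic energy with zero-point energy above the separated molecules at ωB97M-V/def2-TZVP//B3LYP-D3(BJ)/def2-SVP in the gas phase. The enthalpy of activation is the difference in heat content between the saddle point and the starting molecules, thermal energy and the pressure-volume term included. For this step it comes out as a barrier of 21.7 kcal/mol in enthalpy above the separated molecules at ωB97M-V/def2-TZVP//B3LYP-D3(BJ)/def2-SVP in the gas phase. The free energy is next, with a barrier of 35.9 kcal/mol in free energy (harmonic, 1 atm) above the separated molecules at ωB97M-V/def2-TZVP//B3LYP-D3(BJ)/def2-SVP in the gas phase. Treating the low modes differently yields a barrier of 35.9 kcal/mol in free energy (low modes after Grimme, 1 atm) above the separated molecules at ωB97M-V/def2-TZVP//B3LYP-D3(BJ)/def2-SVP in the gas phase. The change of standard state leads to a barrier of 34.0 kcal/mol in free energy (low modes after Grimme, 1 M) above the separated molecules at ωB97M-V/def2-TZVP//B3LYP-D3(BJ)/def2-SVP in the gas phase.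

Now the level of theory, on unchanged geometries: the barrier in electronic energy above the separated molecules in the gas phase, always with the saddle point and the minima on both sides as optimised at B3LYP-D3(BJ)/def2-SVP, comes to 11.1 kcal/mol at B3LYP-D3(BJ)/def2-SVP, 19.1 kcal/mol at M06-2X/6-311+G(d,p), 12.7 kcal/mol at PBE0-D3(BJ)/def2-TZVP, 19.7 kcal/mol at ωB97X-D/def2-TZVP and 20.8 kcal/mol at ωB97M-V/def2-TZVP. Against the geometry's own level, in electronic energy in the gas phase, the change from B3LYP-D3(BJ)/def2-SVP to PBE0-D3(BJ)/def2-TZVP//B3LYP-D3(BJ)/def2-SVP raises the barrier, counted from the separated molecules, by 1.6 kcal/mol. Likewise, in electronic energy in the gas phase, the change from B3LYP-D3(BJ)/def2-SVP to M06-2X/6-311+G(d,p)//B3LYP-D3(BJ)/def2-SVP raises the barrier, counted from the separated molecules, by 8.0 kcal/mol. Further, in electronic energy in the gas phase, the change from B3LYP-D3(BJ)/def2-SVP to ωB97X-D/def2-TZVP//B3LYP-D3(BJ)/def2-SVP raises the barrier, counted from the separated molecules, by 8.6 kcal/mol.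

The medium is the remaining item. Going from the gas phase to a conductor-like polarizable continuum model of toluene at B3LYP-D3(BJ)/def2-SVP, in electronic energy, moves the barrier, counted from the separated molecules, by 0.2 kcal/mol, which counts as about the same. Going from the gas phase to the SMD (solvation model based on density) continuum model of toluene at B3LYP-D3(BJ)/def2-SVP, in electronic energy, moves the barrier, counted from the separated molecules, by 0.9 kcal/mol, which counts as about the same. Going from the gas phase to a conductor-like polarizable continuum model of acetonitrile at B3LYP-D3(BJ)/def2-SVP, in electronic energy, moves the barrier, counted from the separated molecules, by 0.4 kcal/mol, which counts as about the same. Going from the gas phase to the SMD (solvation model based on density) continuum model of acetonitrile at B3LYP-D3(BJ)/def2-SVP, in electronic energy, lowers the barrier, counted from the separated molecules, by 1.5 kcal/mol.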